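How far along its path does the saddle point of this pyrone and alkyne step lie, and does the step go with the rest of its class?

Let us begin at the reactant end of the path, where every bond is still as drawn on the left of the arrow: `CO[c:6]1[cH:3][cH:5]c(=O)o[cH:4]1.CO[C:8]#[C:1]C>>CO[C:6]1=[CH:3][C@@H:5]2C(=O)O[C@H:4]1[C:1](C)=[C:8]2OC`. As drawn, from left to right, this step is a Diels-Alder reaction of a 2-pyrone with an alkyne.

Take the two molecules one at a time. The pyrone `CO[c:6]1[cH:3][cH:5]c(=O)o[cH:4]1` is a six-membered ring of five carbons and one oxygen, and one of those carbons is a carbonyl carbon. Go round the ring from the carbonyl carbon and you meet C5, C3, C6, C4 and then the ring oxygen, which closes back onto the carbonyl carbon. C5, C3 and C4 each carry one hydrogen, and C6 carries a methoxy group. The alkyne `C[C:1]#[C:8]OC` has its triple bond between C8 and C1. C8 carries a methoxy group and C1 carries a methyl group.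

Now look at the reacting atoms. On the pyrone they are C5 and C4: C5 stands next to the carbonyl carbon, and C4 stands next to the ring oxygen and next to the methoxy-bearing C6. On the alkyne they are C8 and C1, the two carbons of the triple bond.

Two bonds form and none breaks. C5-C8 is a new bond, joining the ring carbon beside the carbonyl to the methoxy-bearing alkyne carbon. C4-C1 is a new bond, joining the ring carbon beside the ring oxygen to the methyl-bearing alkyne carbon. Inside the old ring, C3-C6 rises to a double bond, while C5-C3 drops to a single bond and C6-C4 drops to a single bond. C8-C1, triple on the left, is a double bond on the right.

The product is `CO[C:6]1=[CH:3][C@@H:5]2C(=O)O[C@H:4]1[C:1](C)=[C:8]2OC`. In it, C5 and C4 each keep their hydrogen and are linked by three bridges of two atoms each: C3 and C6, then the carbonyl carbon and the ring oxygen, then C8 and C1. Any two of these bridges, with C5 and C4, make a six-membered ring. The path runs from the left side of the reaction to this product, and the saddle point stands somewhere between them.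

Counted from the complex of the two partners, the energies are electronic, at B3LYP-D3(BJ)/def2-SVP in the gas phase; how far a bond has come is measured by the share made of its change in Wiberg bond order from end to end of the path. The barrier comes to 25.0 kcal/mol, the reaction energy to -41.5 kcal/mol. The saddle point has C5-C8 at 2.36 Å (bond order 0.24) and C4-C1 at 2.22 Å (bond order 0.32). 29%: so far, on the mean, the two forming bonds have come at the saddle point; over 234 steps of the class, computed alike, the median is 33%, and the middle eight tenths run from 31% to 35%: this step lies under the lower end of that span. Of these steps the half with a reaction energy of -32.0 kcal/mol or under has its saddle points at a median of 32%, the other half at 34%: in this class the bonds have come less far at the saddle points of the more downhill steps; this step is of the more downhill half. The 159 classes computed alike, cut in three by their median reaction energies: in the most downhill third (-108.0 kcal/mol to -34.6 kcal/mol) the classes' saddle points lie at a median of 26%, in the middle third at 39%, in the third at the uphill end (-9.5 kcal/mol to +38.3 kcal/mol) at 51%; this step's class, at -32.0 kcal/mol, is of the middle third; for related steps textbooks know this direction, the more downhill the earlier the saddle point, as the Hammond postulate. A next step of this step's class has 2 points to allow for around the class's median: eight of ten or more of its steps keep within that; less far the more downhill that next step is.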